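Reading `c1ccc([C:5](=[O:8])[N-:3][N+:1]#[C:7]c2ccncc2)cc1>>c1ccc(-[c:5]2[o:8][c:7](-c3ccncc3)[n:1][n:3]2)cc1` for bonds to make and break: C7-O8 is the one new bond, and no pair of atoms bonded on the left stands apart on the right.

The step drawn here, read from left to right, is a ring closure of an N-acyl nitrile imine to a 1,3,4-oxadiazole.

The left side is an open chain of five heavy atoms, running O8, C5, N3, N1, C7. C5 is a carbonyl carbon: it has a double bond to O8, a single bond to N3, and a phenyl ring as its third partner. N3 carries a formal negative charge and has two bonded partners, C5 and N1. N1 carries a formal positive charge and has a triple bond to C7. C7 has one further partner, a pyridine ring, attached through the ring carbon opposite the pyridine nitrogen. The two formal charges cancel, which makes the molecule neutral overall.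

The right side is an oxadiazole, a five-membered ring with no formal charges. C7-O8 closes the ring, and O8 ends up as the ring's only oxygen, bonded to both ring carbons, C5 and C7. The two nitrogens, N1 and N3, stay neighbours on the opposite side of the ring from O8. In a drawing with localised bonds, C5-O8 drops to a single bond and N3-C5 rises to a double bond. In that same drawing, C7-N1 drops from a triple bond to a double bond.

One set of geometries, optimised at B3LYP-D3(BJ)/def2-SVP, serves both levels; electronic energies in the gas phase are used throughout; by reaction energy is meant the difference between the reactant and the product, each at its lowest located minimum.

This step's reaction energy reads -38.6 kcal/mol at M06-2X/def2-TZVP and -42.0 kcal/mol at ωB97M-V/def2-TZVP; that is a shift of -3.4 kcal/mol.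

In this class, with 134 steps counted, the median shift is -3.3 kcal/mol, with eight of ten between -3.6 kcal/mol and -3.1 kcal/mol; among those counted, this step lies inside that span.

For a further step of this class, the estimate of the reaction energy at ωB97M-V/def2-TZVP is the value at M06-2X/def2-TZVP less 3.3 kcal/mol; 0.3 kcal/mol is the margin (how far that span reaches from its median); it is the shift's spread that the margin measures: how near either level comes to the true value is another matter.

Worked on this step, -38.6 kcal/mol less 3.3 kcal/mol makes -41.9 kcal/mol, against -42.0 kcal/mol at ωB97M-V/def2-TZVP; the difference, 0.1 kcal/mol, is inside the margin.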